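`Clc1ccccc1/[CH:8]=[CH:4]/[CH2:2][B:1](Cl)Cl>>Clc1ccccc1[C@H:8]([B:1](Cl)Cl)[CH:4]=[CH2:2]`

`N#CC/[CH:8]=[CH:4]/[CH2:2][B:1](Cl)Cl>>N#CC[C@H:8]([CH:4]=[CH2:2])[B:1](Cl)Cl`

As drawn, from left to right, either reaction is a 1,3-borotropic shift of an allylboron compound.

Same in the 2-chlorophenyl member and the cyanomethyl member: a three-carbon allyl chain of C2, C4 and C8, with boron B1 on the methylene carbon C2, two chlorines on B1, and a double bond between C4 and C8. So each reactant is an allylic dichloroborane. In both reactions, B1-C8 forms and B1-C2 breaks. C4-C8 drops to a single bond, and C2-C4 rises to a double bond. The one thing changed is the group on C8, so it sits directly on an atom that takes on a new bond to boron. In the 2-chlorophenyl member, that group is a benzene ring joined to C8 through one ring carbon, with chlorine on the neighbouring ring carbon. In the cyanomethyl member, it is a methylene carbon joined to C8 and carrying a cyano group. Products: in each, C8 carries B1 with its two chlorines, one hydrogen, the varied group and a vinyl group made of C4 and C2, with C2 now a terminal methylene. C8 is a stereocentre in both products as drawn.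

A gap is called only where it is larger than 1.0 kcal/mol; no structure is optimised anew for the other kind of energy: geometries and harmonic frequencies are those of B3LYP-D3(BJ)/def2-SVP; the numbers compared are barriers at B3LYP-D3(BJ)/def2-SVP in the gas phase; for either member a barrier is the height above the reactant at its lowest located minimum; for the free energies every molecule counts as an ideal gas at 1 atm and 298.15 K.

In electronic energy the barrier is 25.8 kcal/mol for the 2-chlorophenyl member and 24.7 kcal/mol for the cyanomethyl member: the two lie 1.1 kcal/mol apart, and the cyanomethyl member has the lower barrier.

The 2-chlorophenyl member's barrier stands at 27.7 kcal/mol and the cyanomethyl member's at 26.9 kcal/mol in free energy; the gap, 0.8 kcal/mol, is too close to call.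

The barriers move by +1.9 kcal/mol for the 2-chlorophenyl member and by +2.2 kcal/mol for the cyanomethyl member between electronic energy and free energy; the gap between the two, counted as the cyanomethyl member's barrier less the 2-chlorophenyl member's, changes from -1.1 kcal/mol to -0.8 kcal/mol, by 0.3 kcal/mol.

Taking the counted pairs of the class together, 130 pairs of 95 reactions, the median size of a barrier's move is 2.2 kcal/mol, that of a gap's move 0.5 kcal/mol; 0.9 kcal/mol or less is the move of eight gaps in ten; of the 88 pairs whose gap is called in electronic energy, the order in free energy is the same in 82, the reverse in none and too close to call in 6; the count takes in this pair too.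

Should a further pair of this class come up, the gap in electronic energy stands for the gap in free energy, give or take 0.9 kcal/mol in eight cases of ten; a barrier by itself moves by 2.2 kcal/mol in the median, at least twice as far as a gap (0.5 kcal/mol); none of these numbers says how accurate the harmonic treatment is.

This pair's gap moves by 0.3 kcal/mol, within the allowance of 0.9 kcal/mol; and the order that is called in electronic energy cannot be called in free energy.

How often such an estimate holds was counted on some computed cases of the class; for further cases it may hold less often.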